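Which bonds have to be made and broken in `C=C[N:7]=[N+:3]=[N-:6].CC/[CH:8]=[CH:5]/C=O>>C=C[N:7]1[N:3]=[N:6][C@H:5](C=O)[C@H:8]1CC`? N7-C8 forms and N6-C5 forms. No atom leaves either molecule, so nothing is broken outright. What happens to the multiple bonds, then? N7-N3 drops to a single bond, and C8-C5 drops to a single bond.

Now walk along each molecule and see what is joined to what. On the left stands a chain of three nitrogens, N7, N3 and N6. N7 carries the vinyl group, N3 bears the formal plus charge and N6 bears the formal minus charge. On the right stands an alkene, with the double bond between C8 and C5 drawn trans. C8 carries the ethyl group and C5 carries the aldehyde group.

Which end meets which? Read the labels: N7, the nitrogen with the vinyl group, joins C8, the carbon with the ethyl group. N6, the far end of the chain, joins C5, the carbon with the aldehyde group.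

What do you get? Count the atoms: N7, N3, N6, C5 and C8 make up a five-membered ring in the product. N3 stays joined to both N7 and N6, and N3 and N6 are joined by a double bond on both sides of the arrow. In the product N7 has single bonds to N3, C8 and the vinyl carbon. Every hydrogen stays on its atom, and the vinyl double bond and the aldehyde group stand unchanged. The product is drawn with no formal charges, and C5 and C8 are both stereocentres as drawn.

How many steps does this take? One: N7-C8 and N6-C5 form in the same step. The transition state has its reacting atoms in a ring of five atoms, and its aldehyde carbonyl group is s-cis to the reacting C8-C5 double bond. How high is the barrier to this step?

Each number in a solvent rests on single points at the gas-phase geometries, in electronic energy at B3LYP-D3(BJ)/def2-SVP, and is set against the gas phase; the barrier is counted from the complex of the two partners; up to 0.5 kcal/mol counts as about the same. The calculation gives a barrier of 17.7 kcal/mol in the gas phase. For acetonitrile, the conductor-like model lowers the barrier by 1.4 kcal/mol; SMD lowers it by 1.8 kcal/mol. For toluene, the conductor-like model lowers the barrier by 0.8 kcal/mol; SMD lowers it by 1.3 kcal/mol. In the conductor-like model the barrier comes out 0.6 kcal/mol lower in acetonitrile than in toluene. Charges are IAO charges. The labelled atoms are the azide nitrogens N7, N3 and N6 and the alkene carbons C8 and C5, and the bonds that change at them are N7-C8, N6-C5, N7-N3, C8-C5 and N3-N6, the last of which is drawn double on both sides but changes in its computed bond order. At the transition state the labelled atoms bear 0.29 e less charge, signs aside, than at the reactant end of the path. Of every 100 steps computed alike whose labelled atoms bear over 0.10 e less charge, signs aside, at the transition state, acetonitrile in the conductor-like model lowers the barrier in 31, leaves it about the same in 37 and raises it in 32: this step is one of the 31 with the lower barrier; in SMD acetonitrile lowers this step's barrier.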